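Let us start with what the drawing tells us. The diene `Cl[C:4]1=[CH:5]C[CH:2]=[CH:1]1` is a five-membered carbon ring with a chlorine on C4, and its two double bonds run C4-C5 and C1-C2. The ends of that diene unit are C5 and C2, each a carbon with one hydrogen, and both are tied to the same ring methylene. The partner `[O:9]=[CH:3]C(F)(F)F` is an aldehyde whose carbonyl carbon C3 carries a trifluoromethyl group, with O9 as the carbonyl oxygen.

We write the whole step as `Cl[C:4]1=[CH:5]C[CH:2]=[CH:1]1.FC(F)(F)[CH:3]=[O:9]>>FC(F)(F)[C@@H:3]1[C@@H:5]2C[C@@H:2]([CH:1]=[C:4]2Cl)[O:9]1`. Two bonds form: C5-C3 is a new bond between carbons, and C2-O9 is a new bond from carbon to oxygen. Inside the diene, C5-C4 drops to a single bond and C1-C2 drops to a single bond, while C4-C1 rises to a double bond. In the aldehyde, C3-O9 drops to a single bond. The product `FC(F)(F)[C@H:3]1[O:9][C@@H:2]2[CH:1]=[C:4](Cl)[C@H:5]1C2` is bicyclic, the old methylene now being a bridge, and the chlorine stays on C4 at the remaining double bond. At the saddle point the reacting atoms form a ring of six atoms, and the approach is exo.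

Now we need energies, and a word on bookkeeping comes in front of them: unless something else is named, an energy here is an electronic energy at B3LYP-D3(BJ)/def2-SVP in the gas phase, and a barrier is counted from the separated molecules. The saddle point and the minima on both sides were optimised at B3LYP-D3(BJ)/def2-SVP, and every other level is a single point on those structures. How high is the climb at the geometry's own level? For this step we get a 6.2 kcal/mol barrier in electronic energy above the separated molecules at B3LYP-D3(BJ)/def2-SVP in the gas phase. What does the product side look like there? The computed value is a -19.7 kcal/mol reaction energy in electronic energy between the separate, relaxed molecules of the two sides at B3LYP-D3(BJ)/def2-SVP in the gas phase.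

What do the other two levels make of the same saddle point? We take them one by one. Next on the board is a 10.1 kcal/mol barrier in electronic energy above the separated molecules at M06-2X/6-311+G(d,p)//B3LYP-D3(BJ)/def2-SVP in the gas phase, which stands beside a -21.9 kcal/mol reaction energy in electronic energy between the separate, relaxed molecules of the two sides at M06-2X/6-311+G(d,p)//B3LYP-D3(BJ)/def2-SVP in the gas phase. Against the geometry's own level, in electronic energy in the gas phase, the change from B3LYP-D3(BJ)/def2-SVP to M06-2X/6-311+G(d,p)//B3LYP-D3(BJ)/def2-SVP raises the barrier, counted from the separated molecules, by 3.9 kcal/mol. The third entry is an 11.4 kcal/mol barrier in electronic energy above the separated molecules at ωB97M-V/def2-TZVP//B3LYP-D3(BJ)/def2-SVP in the gas phase, and with it comes a -20.8 kcal/mol reaction energy in electronic energy between the separate, relaxed molecules of the two sides at ωB97M-V/def2-TZVP//B3LYP-D3(BJ)/def2-SVP in the gas phase. Here, in electronic energy in the gas phase, the change from B3LYP-D3(BJ)/def2-SVP to ωB97M-V/def2-TZVP//B3LYP-D3(BJ)/def2-SVP raises the barrier, counted from the separated molecules, by 5.2 kcal/mol.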